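The bonds to make and break in this step carry their atom labels in the drawn reaction: `N[C:5](O)=[O:4].C=[CH:7][N:1](C)C>>C=[CH:7][O:4][C@:5](N)(O)[N:1](C)C`. Its class: steps of two public data sets, computed anew, in which bonds between the same elements form, break and change their order in the same pattern. Two neutral molecules go in, neither with a ring. One is carbamic acid: C5 is a carbonyl carbon, double-bonded to O4, and it also carries an amino group and a hydroxyl group. The other is an enamine, a vinyl group on a dimethylamino nitrogen. N1 bears two methyl groups and C7, and C7 bears one hydrogen and the double bond to an unlabelled methylene end.

Two bonds form, one breaks and one changes its order. N1-C7 breaks, which parts the dimethylamino group from the vinyl group. N1-C5 forms, which puts that nitrogen on the carbonyl carbon. C7-O4 forms, which puts the vinyl group on the carbonyl oxygen. C5-O4 drops to a single bond. All four changes belong to the same step, and at the saddle point N1, C5, O4 and C7 form a ring of four atoms. No hydrogen changes its place, and the double bond of the vinyl group stands as drawn on both sides.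

One molecule comes out. C5 now bears four different groups, amino, hydroxyl, dimethylamino and vinyloxy, and it is drawn as a stereocentre of one set handedness. O4 now links C5 to C7.

Barriers from the separated molecules, in electronic energy, in the gas phase, on geometries optimised at B3LYP-D3(BJ)/def2-SVP. -7.0 kcal/mol: by so much this step's barrier moves from B3LYP/def2-SVP, 72.1 kcal/mol, to B3LYP-D3(BJ)/def2-SVP, 65.1 kcal/mol. Over 121 steps of the class, computed alike, that change has a median of -5.4 kcal/mol; its middle eight tenths run from -7.3 kcal/mol to -4.1 kcal/mol: this step lies inside that span. What to allow for on a next step of this class computed alike: 1.9 kcal/mol around the barrier at B3LYP/def2-SVP with the class's median added, as in eight of ten or more of these steps. For this step too the sum came within the allowance: 66.7 kcal/mol, 1.6 kcal/mol from its barrier at B3LYP-D3(BJ)/def2-SVP; taken as it is, the barrier at B3LYP/def2-SVP misses that at B3LYP-D3(BJ)/def2-SVP by 7.0 kcal/mol; this step is one of the 121 steps counted.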